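The ring of `C[C:5]1=[C:6](c2ccccc2F)[CH2:9][S:3](=O)(=O)[CH2:4]1` holds five atoms: S3, C4, C5, C6 and C9. S3 carries two oxo groups and is bonded to the methylene carbons C4 and C9. C5 bears a methyl group, C6 bears an ortho-fluorophenyl group, and the ring's double bond joins C5 and C6. Each methylene carbon therefore stands next to a substituted alkene carbon: C4 next to C5, C9 next to C6.

What must change? The bonds C9-S3 and C4-S3 break. C9-C6 and C5-C4 each rise to a double bond, and C6-C5 drops to a single bond. What leaves the ring is `O=S=O`; what stays is the diene `C=C(C)C(=C)c1ccccc1F`.

Where do the energies of this step come from? The saddle point and the minima on both sides were optimised at B3LYP-D3(BJ)/def2-SVP in gas phase. Every other level here is a single point on those geometries.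

How high is the barrier at the geometry's own level, and what does the whole reaction cost? What follows is electronic energy at B3LYP-D3(BJ)/def2-SVP in the gas phase wherever nothing else is named, with each barrier counted from the reactant at its lowest located minimum. For the step from the ring to the two products, the calculation gives a 20.3 kcal/mol barrier in electronic energy above the reactant at its lowest located minimum at B3LYP-D3(BJ)/def2-SVP in the gas phase. The two sides of the reaction are separated by an 11.2 kcal/mol reaction energy in electronic energy between the separate, relaxed molecules of the two sides at B3LYP-D3(BJ)/def2-SVP in the gas phase.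

What does a change of basis set alone give, with B3LYP-D3(BJ)/6-31G(d)? The single points there yield a 23.6 kcal/mol barrier in electronic energy above the reactant at its lowest located minimum at B3LYP-D3(BJ)/6-31G(d)//B3LYP-D3(BJ)/def2-SVP in the gas phase. The reaction comes out as a 15.5 kcal/mol reaction energy in electronic energy between the separate, relaxed molecules of the two sides at B3LYP-D3(BJ)/6-31G(d)//B3LYP-D3(BJ)/def2-SVP in the gas phase. Set against B3LYP-D3(BJ)/def2-SVP, B3LYP-D3(BJ)/6-31G(d)//B3LYP-D3(BJ)/def2-SVP raises the barrier, counted from the reactant at its lowest located minimum, by 3.3 kcal/mol, both in electronic energy in the gas phase.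

What about a different functional on the basis set of the geometry's level, PBE0-D3(BJ)/def2-SVP? The step now has a 28.1 kcal/mol barrier in electronic energy above the reactant at its lowest located minimum at PBE0-D3(BJ)/def2-SVP//B3LYP-D3(BJ)/def2-SVP in the gas phase. For the reaction there is a 23.0 kcal/mol reaction energy in electronic energy between the separate, relaxed molecules of the two sides at PBE0-D3(BJ)/def2-SVP//B3LYP-D3(BJ)/def2-SVP in the gas phase. Set against B3LYP-D3(BJ)/def2-SVP, PBE0-D3(BJ)/def2-SVP//B3LYP-D3(BJ)/def2-SVP raises the barrier, counted from the reactant at its lowest located minimum, by 7.8 kcal/mol, both in electronic energy in the gas phase.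

And a third functional on that basis set, ωB97X-D/def2-SVP? Its single points yield a 29.5 kcal/mol barrier in electronic energy above the reactant at its lowest located minimum at ωB97X-D/def2-SVP//B3LYP-D3(BJ)/def2-SVP in the gas phase. The reaction comes out as a 15.5 kcal/mol reaction energy in electronic energy between the separate, relaxed molecules of the two sides at ωB97X-D/def2-SVP//B3LYP-D3(BJ)/def2-SVP in the gas phase. Set against B3LYP-D3(BJ)/def2-SVP, ωB97X-D/def2-SVP//B3LYP-D3(BJ)/def2-SVP raises the barrier, counted from the reactant at its lowest located minimum, by 9.3 kcal/mol, both in electronic energy in the gas phase.

One level remains. What does a change of basis set under that third functional give, with ωB97X-D/def2-TZVP? The step has a 35.8 kcal/mol barrier in electronic energy above the reactant at its lowest located minimum at ωB97X-D/def2-TZVP//B3LYP-D3(BJ)/def2-SVP in the gas phase. For the reaction the calculation finds a 20.5 kcal/mol reaction energy in electronic energy between the separate, relaxed molecules of the two sides at ωB97X-D/def2-TZVP//B3LYP-D3(BJ)/def2-SVP in the gas phase. Set against B3LYP-D3(BJ)/def2-SVP, ωB97X-D/def2-TZVP//B3LYP-D3(BJ)/def2-SVP raises the barrier, counted from the reactant at its lowest located minimum, by 15.6 kcal/mol, both in electronic energy in the gas phase.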